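Both reactions start from the same carbonyl oxide, `[CH2:5]=[O+:2][O-:6]`, with a positive charge drawn on O2 and a negative charge on O6. The ethylthio member brings the alkene `CCS[CH:8]=[CH2:1]`, with sulfur bound directly to C8. The tert-butyl member brings `CC(C)(C)[CH:8]=[CH2:1]`, with a quaternary carbon bound to C8. As drawn, the ethylthio reaction is `[CH2:5]=[O+:2][O-:6].CCS[CH:8]=[CH2:1]>>CCS[C@H:8]1[CH2:5][O:2][O:6][CH2:1]1`. C5 forms a new bond to C8, and O6 forms a new bond to C1. The group that varies therefore stands on an atom of a forming bond. The product is a five-membered ring with two adjacent oxygens.

What does the group on C8 do to the barrier? The forecaster reasoned that the sulfur lone pairs would lift the highest occupied orbital of the alkene and improve its match with the electrophilic dipole. It expected the tert-butyl group to lift that orbital only weakly. The forecaster thought that the ethyl chain would also demand less room than three methyl groups. The forecaster concluded that the ethylthio member should have the lower barrier, and that the gap should be clear.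

Energies are given in electronic energy at ωB97M-V/def2-TZVP//B3LYP-D3(BJ)/def2-SVP in the gas phase, unless something else is named, and a barrier is counted from the separated molecules. The blind forecast that the ethylthio member would have the lower barrier holds: the barrier in electronic energy above the separated molecules at ωB97M-V/def2-TZVP//B3LYP-D3(BJ)/def2-SVP in the gas phase for the ethylthio member, -1.4 kcal/mol, is lower than that for the tert-butyl member, -0.2 kcal/mol. As to the size of the difference, the blind forecast of 4.0 kcal/mol for the gap by which the ethylthio member would lie below the other, both barriers taken in electronic energy above the separated molecules at ωB97M-V/def2-TZVP//B3LYP-D3(BJ)/def2-SVP in the gas phase, came out 2.8 kcal/mol too large. Counted member against member, the barrier in electronic energy above the separated molecules at ωB97M-V/def2-TZVP//B3LYP-D3(BJ)/def2-SVP in the gas phase of the ethylthio member lies 1.2 kcal/mol below that of the tert-butyl member.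

What do the two exo transition states look like? The bond to ask about next is C5-C8, on the atom that carries the group. In the calculation, C5-C8 at the transition state of the tert-butyl member, 2.45 Å, is longer than that bond at the transition state of the ethylthio member, 2.37 Å. The other forming bond, O6-C1, reaches the end of the alkene that carries only hydrogens. For this bond, O6-C1 at the transition state of the ethylthio member, 2.26 Å, is shorter than that bond at the transition state of the tert-butyl member, 2.38 Å.

The bond orders are of Wiberg's kind, in the IAO basis, at B3LYP-D3(BJ)/def2-SVP. How evenly do the two forming bonds progress in each member? At the transition state of the ethylthio member, C5-C8 and O6-C1 are about equally far along. At the transition state of the tert-butyl member, C5-C8 and O6-C1 are about equally far along. The two members are about the same in the share of its change in bond order that C5-C8 has made and the share of its change in bond order that O6-C1 has made, all at the transition state. The transition state is early in both members.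

Where does the step end? The reaction energy in electronic energy between the separate, relaxed molecules of the two sides at ωB97M-V/def2-TZVP//B3LYP-D3(BJ)/def2-SVP in the gas phase for the ethylthio member, -66.9 kcal/mol, is higher than that for the tert-butyl member, -70.0 kcal/mol.

How do the barriers look with the method used for the geometries? The barrier in electronic energy above the separated molecules at B3LYP-D3(BJ)/def2-SVP in the gas phase for the tert-butyl member, -3.7 kcal/mol, is higher than that for the ethylthio member, -5.9 kcal/mol.

Does the C5-C8 distance at the transition state go along with the barrier here?

In this pair the lower barrier in electronic energy above the separated molecules at ωB97M-V/def2-TZVP//B3LYP-D3(BJ)/def2-SVP in the gas phase goes with the shorter C5-C8 distance at the transition state.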